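`O=[C:8]=[CH:4]F.CC(C)(C)OC[CH:7]=[O:1]>>CC(C)(C)OC[C@H:7]1[C@@H:4](F)[C:8](=O)[O:1]1`

`O=[C:8]=[CH:4]C(F)(F)F.CC(C)(C)OC[CH:7]=[O:1]>>CC(C)(C)OC[C@@H:7]1[C@H:4](C(F)(F)F)[C:8](=O)[O:1]1`

Taken from left to right as drawn, the one reaction is a [2+2] cycloaddition of a ketene with a carbonyl compound to a beta-lactone and so is the other.

One group is all that separates the two reactions: the fluoro member has a fluorine atom on C4, and the trifluoromethyl member has a trifluoromethyl group on that same carbon. On the left-hand side of each reaction stand two separate molecules. One is the ketene, in which C8 carries the terminal oxygen and is double-bonded to C4, and C4 carries a hydrogen and the varied group. The other, identical in both members, is the carbonyl compound: C7 is double-bonded to O1, carries a hydrogen, and is joined through a methylene carbon to the oxygen of a tert-butyl ether. On the right-hand side stands one molecule, the beta-lactone, whose four-membered ring is made of C4, C7, O1 and C8.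

Two bonds form, the same in both members: C4-C7 and C8-O1. C4-C8 drops to a single bond. C7-O1 drops to a single bond.

The varied group is attached directly to C4 on both sides, and C4 is an atom whose bonds change: on the left it belongs to the ketene's double bond to C8, and on the right it is a ring carbon bonded to C7 and C8. In the fluoro member the fluorine itself is bonded to C4. In the trifluoromethyl member the group's own carbon is bonded to C4, and its three fluorines stand one atom further off.

The four reaction energies are electronic energies, computed at B3LYP-D3(BJ)/def2-SVP; for both members the reaction energy is taken between the separate, relaxed molecules of the two sides, right-hand side less left-hand side; lower means more negative or less positive, and a lower member is named only where the two differ by more than 1.0 kcal/mol; the structures of reactants and products were optimised once, in the gas phase, and both media use them.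

The fluoro member's reaction energy in the gas phase amounts to -46.6 kcal/mol, the trifluoromethyl member's to -34.6 kcal/mol: a difference of 12.0 kcal/mol, and the fluoro member lies lower.

Taken in a conductor-like polarizable continuum model of acetonitrile, the reaction energy is -46.2 kcal/mol in the fluoro member's case and -34.1 kcal/mol in the trifluoromethyl member's: a difference of 12.1 kcal/mol, and the fluoro member lies lower.

On paper, the trifluoromethyl member's reaction forwards and the fluoro member's backwards add up to an exchange, whose energy is the trifluoromethyl member's reaction energy less the fluoro member's.

Putting the conductor-like model of acetonitrile in place of the gas phase shifts the fluoro member's reaction energy by +0.4 kcal/mol and the trifluoromethyl member's by +0.5 kcal/mol: the difference goes from +12.0 kcal/mol to +12.1 kcal/mol, a change of 0.1 kcal/mol.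

Within the class (461 counted pairs from 357 reactions), by size, reaction energies shift by 0.5 kcal/mol in the median and differences change by 0.3 kcal/mol; eight in ten differences change by no more than 0.8 kcal/mol; ranking is possible in the gas phase for 393 pairs: in the conductor-like model of acetonitrile the ranking comes out the same in 383, opposite in none, too close to call in 10; that count includes this pair.

If the pair is a new one of this class, take the difference in the conductor-like model of acetonitrile to be its value in the gas phase: within 0.8 kcal/mol of that value eight times out of ten; the ranking is kept in 383 of 393 ranked pairs; the 0.3 kcal/mol of a difference compares with 0.5 kcal/mol for a reaction energy on its own: larger, though not double; the accuracy of the continuum model is not what these counts test.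

This pair: a change of 0.1 kcal/mol in the difference, within the 0.8 kcal/mol that covers eight pairs in ten; the ranking is the same both times: the fluoro member lies lower in the gas phase and in the conductor-like model of acetonitrile.

How often such an estimate holds was counted on some computed cases of the class; for further cases it may hold less often.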